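`C[C:7](=[O:5])[SiH2:4]C1CCCC1`

On the left, the carbonyl carbon C7 carries a methyl group and the silicon atom Si4, and Si4 in turn carries two hydrogens and a cyclopentyl ring: `C[C:7](=[O:5])[SiH2:4]C1CCCC1>>C[C:7][O:5][SiH2:4]C1CCCC1`. The step drawn here, read from left to right, is a 1,2-shift of silicon from carbon to oxygen in an acylsilane. The reactant is a ketone in which a silyl group takes the place of one alkyl group, with O5 as its carbonyl oxygen, bonded to C7 alone. The product is a carbene: C7 has two bonds as drawn, one to its methyl carbon and one to O5, and it bears no hydrogen. O5 now links C7 and Si4, an oxygen with two single bonds. On the product side the new bond is Si4-O5, and the bond that is gone is Si4-C7. C7-O5 drops to a single bond. By reaction energy is meant the difference between the reactant and the product, each at its lowest located minimum; both levels are run on one set of geometries, from B3LYP-D3(BJ)/def2-SVP; the comparison is of electronic energies in the gas phase. The reaction energy of this step is 33.4 kcal/mol at B3LYP-D3(BJ)/def2-SVP, 29.9 kcal/mol at B3LYP-D3(BJ)/def2-TZVP, a shift of -3.5 kcal/mol. Over 105 counted steps of this class, shifts run from -4.2 kcal/mol to -3.3 kcal/mol in eight cases of ten, with a median of -3.7 kcal/mol; this step is among those counted and lies inside that span. Given a further step of the class, the class's rule gives that step's reaction energy at B3LYP-D3(BJ)/def2-TZVP as the one at B3LYP-D3(BJ)/def2-SVP less 3.7 kcal/mol, allowing 0.5 kcal/mol, as far as that span reaches from the median; it is the shift's spread that the margin measures: how near either level comes to the true value is another matter. This step by the rule: 33.4 kcal/mol less 3.7 kcal/mol comes to 29.7 kcal/mol; at B3LYP-D3(BJ)/def2-TZVP the calculation gives 29.9 kcal/mol; the two values lie 0.2 kcal/mol apart, inside the margin.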